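`C1COC([C:7]2=[CH:9][C@@H:6]3CC[C@H:8]2[C:5]3=[O:3])O1`

Start at the carbonyl: in the bicyclic ketone on the left, the carbonyl carbon C5 is bonded to the two bridgehead carbons C6 and C8, each of which bears one hydrogen, and next to C8 stands the alkene carbon C7, which carries a cyclic acetal. The reaction as drawn is `C1COC([C:7]2=[CH:9][C@@H:6]3CC[C@H:8]2[C:5]3=[O:3])O1>>[O+:3]#[C-:5].C1COC([C:7]2=[CH:8]CC[CH:6]=[CH:9]2)O1`. The step drawn here, read from left to right, is a cheletropic loss of carbon monoxide from a cyclic ketone to a diene.

The left side holds one molecule, the ketone `[O:3]=[C:5]1[C@@H:8]2CC[C@H:6]1[CH:9]=[C:7]2C1OCCO1`; the right side holds two, carbon monoxide `[C-:5]#[O+:3]` and the diene `[CH:6]1=[CH:9][C:7](C2OCCO2)=[CH:8]CC1`. Two bonds break, C6-C5 and C8-C5, and both belong to C5. C5 departs with O3 as carbon monoxide, drawn with a triple bond, a formal plus charge on O3 and a formal minus charge on C5. No new bond joins two atoms that were apart on the left. In the ketone, C7 and C9 share the one carbon-carbon double bond, and C9-C7 drops to a single bond. C6-C9 rises to a double bond, and C7-C8 rises to a double bond. The diene runs C6, C9, C7, C8, which places the cyclic acetal on an inner diene carbon. The ketone's two stereocentres, C6 and C8, are drawn with defined configuration; on the right both are alkene carbons. Loss of the bridging carbon leaves a carbon ring of six members.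

Each reaction energy is the difference between the separate, relaxed molecules of the two sides: what the product side has, less what the reactant side has; everything here is at B3LYP-D3(BJ)/def2-SVP in the gas phase, the geometries and harmonic frequencies too; in this class one molecule becomes two. A correction of -4.0 kcal/mol leads from this step's reaction energy of 10.2 kcal/mol in electronic energy to 6.2 kcal/mol with zero-point energy. The correction is a change in zero-point energy, the energy that every vibration keeps even at absolute zero: where one molecule splits, some of its vibrations turn into translation and rotation of the two parts, which takes from the product side's zero-point energy. Over all 8,144 computed steps in which one molecule becomes two, whatever their class, none larger than 24 non-hydrogen atoms, -3.8 kcal/mol is the median correction, and from -5.0 kcal/mol to -2.4 kcal/mol lie four in five; without a class to go by, the estimate is the electronic reaction energy less 3.8 kcal/mol, give or take 1.4 kcal/mol. Among 454 counted steps of this class the median correction is -4.1 kcal/mol; -4.3 kcal/mol to -3.8 kcal/mol holds four in five; this step's own correction lies inside that range. For a further step of the class: take 4.1 kcal/mol off its electronic reaction energy to obtain the one with zero-point energy; margin 0.3 kcal/mol (how far that range reaches from its median); it is the correction's spread that the margin measures: how accurate the reaction energy is at this level is another matter. On this step the coarser rule gives 6.4 kcal/mol against 6.2 kcal/mol computed: 0.2 kcal/mol apart, inside the coarser rule's margin of 1.4 kcal/mol. By the class's rule the estimate is 10.2 kcal/mol less 4.1 kcal/mol, or 6.1 kcal/mol: a gap of 0.1 kcal/mol to the computed 6.2 kcal/mol, inside that rule's margin of 0.3 kcal/mol; here the class's rule comes nearer.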